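In `CC(C)[C:3](=[O:8])[N-:6][N+:5]#[C:7]c1ccccc1>>CC(C)[c:3]1[o:8][c:7](-c2ccccc2)[n:5][n:6]1` one bond has to be made, C7-O8, and three bonds already present change their order: N6-C3, C7-N5 and C3-O8. The step drawn here, read from left to right, is a ring closure of an N-acyl nitrile imine to a 1,3,4-oxadiazole. The reactant `CC(C)[C:3](=[O:8])[N-:6][N+:5]#[C:7]c1ccccc1` is an open chain of five reacting atoms, O8, C3, N6, N5 and C7, with O8 and C7 at its two ends. C3 is a carbonyl carbon: it carries the isopropyl group, a double bond to O8 and a single bond to N6. N6 bears the formal negative charge and has two neighbours, C3 and N5. N5 bears the formal positive charge and is joined by a triple bond to C7, and C7 carries the phenyl group as its other substituent. The molecule is neutral overall, and none of the five atoms bears a hydrogen. The closure joins the two chain ends: the carbonyl oxygen O8 bonds to C7, the carbon of the triple bond. C3-O8 drops to a single bond, N6-C3 rises to a double bond, and C7-N5 drops from a triple to a double bond. The nitrogen-nitrogen bond stays in place, no atom leaves and no hydrogen moves. The product `CC(C)[c:3]1[n:6][n:5][c:7](-c2ccccc2)[o:8]1` is a neutral five-membered ring in which O8 links C3 and C7, with the isopropyl group on C3 and the phenyl group on C7. On geometries from B3LYP-D3(BJ)/def2-SVP throughout: electronic energies in the gas phase, with barriers from the reactant at its lowest located minimum. Between B3LYP/def2-SVP and B3LYP-D3(BJ)/def2-SVP this step's barrier moves by -1.3 kcal/mol: from 8.1 kcal/mol to 6.8 kcal/mol. That move has a median of -1.1 kcal/mol in its class (97 steps computed alike) and runs from -1.2 kcal/mol to -0.8 kcal/mol in eight of ten: this step lies under the lower end of that span. For a next step of this class computed alike: add the class's median to the barrier at B3LYP/def2-SVP and allow for 0.3 kcal/mol: in eight of ten or more of these steps the sum lay that near the barrier at B3LYP-D3(BJ)/def2-SVP. On this step itself 8.1 kcal/mol with the median added gives 7.0 kcal/mol, 0.2 kcal/mol from the 6.8 kcal/mol at B3LYP-D3(BJ)/def2-SVP: within that allowance; that allowance is the span's longer side: a step can lie beyond the nearer end of the span and within the allowance; with nothing added the two barriers lie 1.3 kcal/mol apart; this step is itself among the 97 steps counted.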